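`c1c(ccc2n(C)ccc12)C(c1cc(c(OC)c(OC)[c:4]1[O-:5])OC)=O.[CH2:6]([Br:7])C=C`

O5-C6 has to be made and C6-Br7 has to be broken in the reaction as drawn: `c1c(ccc2n(C)ccc12)C(c1cc(c(OC)c(OC)[c:4]1[O-:5])OC)=O.[CH2:6]([Br:7])C=C>>COc1c(OC)[c:4](c(cc1OC)C(c1cc2ccn(C)c2cc1)=O)[O:5][CH2:6]C=C.[Br-:7]`. The drawing shows an SN2 attack on an alkyl halide by an aryloxide.

Start with what stands around those atoms. In the substrate, O5 carries the negative charge and is bonded to the ring carbon C4. A ketone carbonyl sits on one side of C4 and a methoxy group on the other. The ring holds three methoxy groups in all, and the far side of the ketone carries a fused two-ring system with a methyl group on its nitrogen. In the allyl bromide, C6 is a methylene carbon that bears Br7 and a vinyl group.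

That leaves some plain questions. How close are O5 and C6 at the saddle point, and how much is left of C6-Br7 there? Do O5, C6 and Br7 line up? Which partner gives up electrons? And how high is the barrier?

Take the distances. The calculation places the two bonds at 2.07 Å for O5-C6 and 2.47 Å for C6-Br7 at the transition state. For scale, the optimised structures have C6-Br7 of length 1.98 Å at the reactant end of the path and O5-C6 at 1.44 Å in the path's last minimum.

Lengths of two different bonds are hard to weigh by eye, and here the charges and the Wiberg bond orders were computed with GFN2-xTB. The saddle point structure carries a bond order of 0.27 for O5-C6 at the saddle point and a bond order of 0.47 for C6-Br7. The oxygen's link to the ring deserves a look too, and the computed figure is a bond order of 1.33 for C4-O5.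

The three reacting atoms form a shallow bend in the computed geometry, with O5-C6-Br7 at 165° in the transition state.

As for the electrons, the substrate has given up charge at the saddle point, and the allyl bromide has taken up charge at the transition state.

Now the energy: the zero is the partners' complex, in gas-phase electronic energy, except where stated. The origin of the energies and coordinates is OrbMol v2, which is a neural network potential.

This step comes with a 14.4 kcal/mol barrier. The barrier belongs to a single initial conformer. The potential stands in for ωB97M-V with def2-TZVPD.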